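The bonds that have to be made and broken are read from the step as drawn: `CC1=C(C=O)[C@H:9]2[N:2]=[N:5][C@:1]1(C)[N:8]=[N:6]2>>Cc1c(C=O)[cH:9][n:2][n:5][c:1]1C.[N:6]#[N:8]`. The step drawn here, read from left to right, is a retro-Diels-Alder loss of dinitrogen from the bicyclic adduct of an azine and an alkyne. C1-N8 and N6-C9 break, and no pair of atoms that stands unbonded in the reactant becomes bonded in the products. The reactant has C1 and C9 as its bridgeheads, joined by three bridges of two atoms each: N5 and N2, linked by a nitrogen-nitrogen double bond; N8 and N6, linked in the same way; and two carbons linked by a carbon-carbon double bond. C1 carries a methyl group and C9 a hydrogen. The alkene carbon bonded to C1 carries a second methyl group, and the alkene carbon bonded to C9 carries an aldehyde group. The product side has two molecules. One is dinitrogen, made up of N6 and N8. The other is a dimethyl-substituted pyridazine aldehyde, whose six-membered ring contains C1, N5, N2, C9 and the two alkene carbons. N8-N6, a double bond in the reactant, is the triple bond of dinitrogen. Written with alternating bonds, the ring shows that C1-N5 rises to a double bond, C9-N2 rises to a double bond, and N2-N5 drops to a single bond. The comparison is of electronic energies in the gas phase; one set of geometries, optimised at B3LYP-D3(BJ)/def2-SVP, serves both levels; a reaction energy is the difference between the separate, relaxed molecules of the two sides. At B3LYP/def2-SVP this step's reaction energy is -60.4 kcal/mol; at B3LYP-D3(BJ)/def2-SVP it is -55.3 kcal/mol; that is a shift of +5.1 kcal/mol. Within the class, over 54 counted steps, the median shift is +5.2 kcal/mol and eight of ten fall between +5.0 kcal/mol and +5.4 kcal/mol; this step is among those counted and lies inside that span. For a further step in this class, its reaction energy at B3LYP/def2-SVP plus 5.2 kcal/mol stands for the one at B3LYP-D3(BJ)/def2-SVP, with a margin of 0.2 kcal/mol (how far that span reaches from its median); the margin is on the shift between the two levels alone, not on how accurate either level is. For this step the rule yields -60.4 kcal/mol plus 5.2 kcal/mol, that is -55.2 kcal/mol; the calculation at B3LYP-D3(BJ)/def2-SVP has -55.3 kcal/mol, a gap of 0.1 kcal/mol, inside the margin; if the 5.2 kcal/mol is left out, the gap comes to 5.1 kcal/mol.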